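What does the saddle point of this step look like, and how high does it stand? The reaction as drawn is `C(=O)(O)[C@H](C)[N:2](Cc1nc(C(O)=O)ccc1)Cc1cccc(C(=O)O)n1.[Br:8][CH2:6]C=C>>C(O)(=O)c1cccc(n1)C[N+:2]([CH2:6]C=C)(Cc1cccc(n1)C(O)=O)[C@@H](C)C(O)=O.[Br-:8]`. The change drawn is an SN2 attack on an alkyl halide by a tertiary amine.

In the substrate, N2 bears three carbon substituents: a stereogenic carbon carrying a methyl group and a carboxylic acid group, and two methylene groups, each joined to a pyridine ring that carries a further carboxylic acid group. N2 has no hydrogen. In the allyl bromide, C6 is a methylene carbon bonded to Br8 and to a vinyl group. Two bonds change: N2-C6 forms and C6-Br8 breaks. The three carboxylic acid groups, the two pyridine rings and the vinyl group appear unaltered on both sides of the drawing. In the product, N2 bears four carbon substituents and a formal positive charge, and bromide stands apart as an anion.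

Two questions arise from these drawings. How long are the two changing bonds at the transition state, and how is charge shared between the partners there?

In the calculation, the allyl bromide has C6-Br8 of length 1.97 Å at the path's start. The saddle point shows N2-C6 at 1.95 Å and C6-Br8 at 2.68 Å at the saddle point. The product has N2-C6 measuring 1.53 Å at the product end of the path.

For the bonding in these structures, the charges and the Wiberg bond orders are those of GFN2-xTB. The transition state carries N2-C6 with a bond order of 0.40 in the transition state and C6-Br8 with a bond order of 0.38. Which partner supplies electrons to the new bond? The substrate has given up charge at the saddle point, and the allyl bromide has taken up charge at the transition state.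

How high, then, is this transition state? The origin of both energies and geometries is a neural network potential named OrbMol v2. The measure is gas-phase free energy (low modes after Grimme, at 298 K and 1 atm), from the separated molecules, unless noted. For this step, the computation yields a 43.3 kcal/mol barrier. The barrier belongs to one starting conformer. The potential imitates ωB97M-V in def2-TZVPD.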